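Look first at what the structures show you: `C1(N2N(C(=O)C1c1c(cc(cc1C)[C:2]#[CH:6])CC)CCOCC2)=O.C(c1ccc(F)cc1)[N:7]=[N+:5]=[N-:9]>>C1(=O)N2CCOCCN2C(C1c1c(C)cc(-[c:2]2[n:9][n:5][n:7]([cH:6]2)Cc2ccc(cc2)F)cc1CC)=O`. What sits on the reacting atoms? In the substrate, C6 carries only its hydrogen, while C2 carries the aromatic ring. That ring also bears an ethyl group, a methyl group and a cyclic dione unit. In the fluorobenzyl azide, N7 carries the methylene group of the fluorobenzyl unit, N5 is the middle nitrogen with its formal positive charge, and N9 is the terminal nitrogen with its formal negative charge. Which bonds have to form? C6-N7 forms and C2-N9 forms. The drawing shows a cycloaddition of an azide to a terminal alkyne that gives the 1,4-triazole.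

What would you expect before any calculation? The forecaster was given the structures, the changing bonds, the method and what was asked, and no number. The forecaster reasoned that the barrier would come mainly from distortion, with the azide and the alkyne both having to bend. It reasoned that early overlap would repay only part of that cost. The forecaster expected the aryl group on C2 to lower the barrier slightly through conjugation. It judged that the fluorobenzyl group would have only a weak effect through its methylene link. The forecaster expected C6-N7 to be the shorter forming bond at the saddle point. It reasoned that C2-N9 should be the longer bond because conjugation with the aryl group would resist the bending at C2. Both energies and geometries were produced by a neural network potential, OrbMol v2. The potential was trained to match ωB97M-V/def2-TZVPD. A small network trained on similar steps at the potential's target DFT level corrected both geometries and energies.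

Now go to the transition state. How long are the two forming bonds? The optimised structure has 2.07 Å for C6-N7 and 2.20 Å for C2-N9 in the transition structure. The guess of 2.12 Å for C6-N7 proved 0.05 Å too long. On the other bond, the guess of 2.27 Å for C2-N9 ended up 0.07 Å too long.

And in the product? There you find C6-N7 of length 1.35 Å at the path's end and C2-N9 measuring 1.36 Å at the path's product end.

How large is the barrier? Energies are gas-phase electronic energy, measured from the separate molecules. The climb comes out as a 19.6 kcal/mol barrier. The blind guess of 17.0 kcal/mol for the barrier was 2.6 kcal/mol too low. And where does the step finish? For the two sides the calculation finds a -75.4 kcal/mol reaction energy between the isolated, relaxed molecules of both sides. A single initial conformer stands behind the barrier.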